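Notes to self, structures first. The drawing to keep in front of me: `Cc1ccc(/[CH:8]=[CH:5]/[CH2:4][B:3](C)C)cc1>>Cc1ccc([C@H:8]([B:3](C)C)[CH:5]=[CH2:4])cc1`. On the left, B3 carries two methyl groups and sits on the methylene carbon C4. C5 bears one hydrogen, and C5-C8 is the drawn double bond, with the para-methylphenyl ring on C8. On the right, B3 with its two methyl groups sits on C8, the ring is still on C8, and C4-C5 is the drawn double bond, with C4 as a methylene end. B3-C8 forms, B3-C4 breaks, C4-C5 rises to a double bond and C5-C8 drops to a single bond.

As drawn, from left to right, this step is a 1,3-borotropic shift of an allylboron compound.

From the structures one would expect the step to run uphill. The forecaster reasoned that the reactant's double bond would enjoy conjugation with the ring. It expected the vinyl group on the other side to stand isolated from that ring. The forecaster argued that boron would also move from a primary carbon to a secondary one, and that this should leave the product somewhat above the reactant. An uphill step should put its transition state toward the product side, so the forecaster expected a late transition state. The forecaster pictured the breaking bond and the forming bond as parts of one cyclic electron flow. It expected neither to lead, and it expected a single stage with no intermediate. The forecaster also reasoned that the uphill bias would push the barrier above what a boron shift of this kind needs on its own.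

On to the path, from the reactant end. Conventions for what follows: energies are given in electronic energy at B3LYP-D3(BJ)/def2-SVP in the gas phase, unless something else is named, and a barrier is counted from the minimum at the reactant end of the path. The charges are IAO charges and the bond orders are of Wiberg's kind, in the IAO basis.

The atoms to watch are B3, C8 and C4, and at 24% of the stretch of the path in which the bonds change the electronic energy at B3LYP-D3(BJ)/def2-SVP in the gas phase is 6.0 kcal/mol above the minimum at the reactant end of the path, with B3-C8 at 2.50 Å (bond order 0.15), B3-C4 at 1.61 Å (0.91).

Where does the transition state lie? The transition state lies at 67% of the stretch of the path in which the bonds change. The blind forecast that the transition state would be late holds: judged by how far the bond changes have come, the transition state is late.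

How high is that saddle point? The calculation gives a 16.4 kcal/mol barrier in electronic energy above the minimum at the reactant end of the path at B3LYP-D3(BJ)/def2-SVP in the gas phase. Beside it stands a 13.1 kcal/mol barrier in electronic energy above the minimum at the reactant end of the path at ωB97M-V/def2-TZVP//B3LYP-D3(BJ)/def2-SVP in the gas phase. On the height, the blind forecast of 16.0 kcal/mol for the barrier in electronic energy above the minimum at the reactant end of the path at B3LYP-D3(BJ)/def2-SVP in the gas phase lies 0.4 kcal/mol under the calculated value and counts as a hit.

Do the two bonds change together or one after the other? The blind forecast that the two bonds would change together along the path has the numbers leaning against it: they put B3-C8 ahead, though not by enough on every measure for a firm call. Bond by bond, B3-C8 reaches half of its change at 57% of the stretch of the path in which the bonds change, and B3-C4 reaches half of its change at 65% of that stretch. The blind forecast that the path would run in one stage holds: along the path the bonds change in one stage.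

Back at B3, C8 and C4, at 75% of the stretch of the path in which the bonds change the electronic energy at B3LYP-D3(BJ)/def2-SVP in the gas phase is 15.4 kcal/mol above the minimum at the reactant end of the path, with B3-C8 at 1.67 Å (bond order 0.75), B3-C4 at 2.18 Å (0.33). At 75% of that stretch the path is not yet at its end: the energy there lies 9.4 kcal/mol above the minimum at the product end of the path. The step carries a reaction energy in electronic energy between the minima at the two ends of the path at B3LYP-D3(BJ)/def2-SVP in the gas phase that comes to 6.0 kcal/mol.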